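`OC[C@@H]1[NH:11][CH2:8]1>>OC[C@@H]1[NH2+:11][CH-:8]1` is the first reaction and `C[O:4][CH:6]1O[O:2][CH:7]1O>>C[O:4][CH:7](O)[CH:6]1O[O:2]1` the second reaction. Between the hydrogen shift on the aziridine ring and the exchange of partners on the four-membered peroxide ring, which carries the higher barrier in electronic energy, which in free energy, and how does the gap between the two change from the one kind of energy to the other?

The reactant of the first reaction, `OC[C@H]1[CH2:8][NH:11]1`, is an aziridine: a three-membered ring of N11, C8 and one further carbon. That further carbon is a stereocentre and carries the hydroxymethyl side chain, which ends in a hydroxyl group. N11 is a ring nitrogen with a hydrogen of its own. C8 is the ring methylene, and H8 is one of its hydrogens.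

The change in this molecule touches two bonds. C8-H8 breaks and N11-H8 forms, which carries H8 from a ring carbon to the ring nitrogen beside it. The three ring atoms stay joined to one another, and the side chain stays as drawn. The product, `OC[C@H]1[CH-:8][NH2+:11]1`, has something that the reactant lacks: formal charges. N11 now bears a plus and holds the former H8 beside its original hydrogen, and C8 bears a minus and keeps its remaining hydrogen. The two charges sit on neighbouring ring atoms and cancel over the molecule.

The reactant of the second reaction, `C[O:4][CH:6]1O[O:2][CH:7]1O`, is a dioxetane: a four-membered ring of two carbons and two oxygens, with the oxygens bonded to each other. C6 and C7 are the ring carbons, and O2 is the ring oxygen on C7. The other ring oxygen carries no label and sits on C6. C6 bears a methoxy group through O4, and C7 bears a hydroxyl group.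

Here four bonds change, and none of them involves a hydrogen. C6-O4 breaks and C7-O4 forms, which hands the methoxy group from C6 to C7. C7-O2 breaks and C6-O2 forms, which hands the ring oxygen O2 from C7 to C6. The four atoms named are C6, C7, O2 and O4, and at the saddle point they form a ring of four atoms. The bond between the two carbons stays, and the oxygen-oxygen bond stays too.

The product, `C[O:4][CH:7](O)[CH:6]1O[O:2]1`, is a dioxirane ring carrying a side carbon. C6 and the two oxygens now make up a three-membered ring. C7 stands outside that ring and holds O4 and the hydroxyl group. Each carbon bears two oxygens at both ends of the reaction, and the drawing shows no formal charge on either side. The hydrogens of this molecule sit on the methyl group, on C6, on C7 and on the hydroxyl oxygen, and all of them stay where they are drawn.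

The two drawings share some features. Each starts from a small ring with heteroatoms in it, each has a hydroxyl group outside that ring, and each ends with a three-membered ring. In much else they part. The first reaction keeps its ring size, and the second reaction goes from a four-membered ring to a three-membered one. The first reaction changes two bonds and ends with formal charges, and the second reaction changes four and ends with none. Nitrogen stands in the ring of the first reaction, two bonded oxygens in the ring of the second. What travels in the first reaction is a hydrogen, and in the second reaction a methoxy oxygen and a ring oxygen trade carbons.

Side by side, in the first reaction a hydrogen is among the atoms whose bonds form or break, in the second reaction none is; both start from one molecule and end as one; the two are paired because their electronic barriers lie within 5.0 kcal/mol, their heavy atoms within three, they share no molecule and are not of one class.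

Each barrier is counted from the minimum at the reactant end of the path; all stand at ωB97M-V/def2-TZVP on geometries from B3LYP-D3(BJ)/def2-SVP in the gas phase. Zero-point and thermal terms come from a frequency calculation at B3LYP-D3(BJ)/def2-SVP, at 298.15 K.

From electronic energy to free energy, the first reaction's barrier in kcal/mol reads 70.0 (electronic energy), 66.0 (zero-point energy added), 66.2 (enthalpy), 65.7 (free energy, harmonic, 1 atm), 65.7 (free energy, low modes after Grimme, 1 M).

From electronic energy to free energy, the second reaction's barrier in kcal/mol reads 72.4 (electronic energy), 69.6 (zero-point energy added), 69.9 (enthalpy), 69.6 (free energy, harmonic, 1 atm), 69.4 (free energy, low modes after Grimme, 1 M).

Moving the standard state from 1 atm to 1 M leaves both free-energy barriers as they are: in each reaction one species goes in and one saddle point comes out. The low modes' treatment after Grimme moves the first reaction's barrier by 0.0 and the second's by -0.2 kcal/mol in the last step, apart from the standard state.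

In electronic energy the second reaction's barrier is the higher by 2.4 kcal/mol, in free energy (low modes after Grimme, 1 M) by 3.7 kcal/mol: the gap has grown by 1.3 kcal/mol.

Zero-point energy changes the first reaction's barrier less the second's by -1.2, the step to enthalpy by -0.1, the step to free energy by -0.2 and the last step by +0.2 kcal/mol; a plus raises the first reaction's barrier against the second's.

The largest of the four parts is that of zero-point energy; among pairs of this kind (a hydrogen at the changing bonds in one reaction alone; both from one molecule to one) chosen as this one is, computed alike, in which one step leads at all, it is that step in 74 of every 100.

Zero-point energy shifts the first reaction's barrier by -4.0 and the second reaction's by -2.8 kcal/mol; the lower of the two steps is the first reaction's.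

C8-H8 stands on the ring of the aziridine, on the carbon that neighbours N11.

The drawings show seven bonds to hydrogen at the start of the first reaction and six at the start of the second.

Above 2,500 cm-1 the first reaction has seven modes in the reactant and six at the saddle point, the second six and six; in both the first count equals the number of bonds to hydrogen atoms; the first reaction has one such mode fewer at its saddle point and one bond to hydrogen that breaks, C8-H8; the second reaction has none fewer and none that breaks.

Of the two zero-point steps the modes above 2,500 cm-1 give -4.6 in the first reaction and +0.2 kcal/mol in the second, the lower in the first reaction; all other modes together give +0.6 in the first and -3.0 kcal/mol in the second.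

As in 79 of 100 pairs of this kind, the reaction with a hydrogen among the atoms whose bonds form or break has the lower zero-point step; this share is counted over all pairs of the kind, and asks only which zero-point step is the lower.

In the first reaction one stretch of a bond to hydrogen, a mode above 2,500 cm-1, is there in the reactant and not at the saddle point: that of the bond that breaks; its zero-point energy comes off the barrier; of the gap of 4.8 kcal/mol that the modes above 2,500 cm-1 put between the two zero-point steps, all other modes together close 3.6 kcal/mol again.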